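How high is the barrier for the step `c1cc(=O)n(C(=C)C(=O)c2cc[cH:8][cH:1][c:9]2OC)cc1.F[C:4](F)F>>O([C:9]1[C@H:1]([C:4](F)(F)F)[CH:8]=CC=C1C(=O)C(=C)n1c(cccc1)=O)C`, and how long is the forming C1-C4 bond at the saddle point?

Seeing the structures, the forecaster reasoned that a strong carbon-carbon bond would be gained at the cost of only part of the ring's stabilisation, so the addition should be strongly exothermic. Such an addition should have an early transition state, with a long new bond and a ring that stays nearly planar. The forecaster pictured the trifluoromethyl radical as reactive and electrophilic, and expected it to favour electron-rich ring positions. The forecaster reasoned that C1 would benefit from the methoxy group on neighbouring C9, since the oxygen lone pair could stabilise spin placed on C9. The acyl group was expected to offset part of that benefit, since it would mildly withdraw electrons from the ring. The forecaster judged that this position should cost the same as a plain benzene ring or slightly less, and that attractive long-range interactions should reduce the value further. The forecaster concluded that this reasoning should fix both the barrier and the C1-C4 distance at the transition state.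

In the substrate, C1 is a ring carbon bearing hydrogen, with C8 and C9 as its ring neighbours, and C9 bears the methoxy group. C4 is the carbon of the trifluoromethyl radical. In the product as drawn, C1-C4 forms, C1 keeps its hydrogen, and the ring bonds C1-C9 and C8-C1 each drop to a single bond. C9 carries the unpaired electron in the drawn product.

The change drawn is an addition of a small carbon radical to a ring carbon of a six-membered aromatic ring.

Gas-phase electronic energy is meant, counted from the isolated molecules. Both geometries and energies were taken from OrbMol v2, which is a neural network potential.

Energy is the first matter. The calculation assigns the step a reaction energy of -22.9 kcal/mol between the separated, relaxed molecules of both sides. The addition itself has a barrier of 2.4 kcal/mol. The blind forecast of 3.0 kcal/mol for the barrier turned out 0.6 kcal/mol too high. The path was traced from one starting conformer.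

Now the ring bonds. The optimised structures give C1-C9 at 1.39 Å at the path's reactant end, with C8-C1 of length 1.39 Å at the reactant end. Next stand a C1-C9 distance of 1.42 Å at the transition state and a C8-C1 distance of 1.42 Å at the saddle point. Then come a C1-C9 distance of 1.50 Å at the end of the path and a C8-C1 distance of 1.50 Å at the product end of the path.

The remaining question is the forming bond. The product has C1-C4 at 1.54 Å at the product end of the path. The computed saddle point shows C1-C4 of length 2.18 Å at the saddle. The guess of 2.32 Å for C1-C4 came out 0.14 Å too long. The potential imitates ωB97M-V in def2-TZVPD. A shift fitted to DFT on similar steps raised the energy of the separated reactants by four tenths of a kcal/mol.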